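Look at the board with me: `C[C-:5]=[N+:6]=[C:8](C)O.C[CH3:3]>>C/[C:5](=[N:6]/[CH:8](C)O)[CH2:3]C`.

The forecaster pictured a dipole inserting itself into an unactivated carbon-hydrogen bond. Now read the drawing as you would at your desk. C5 carries the formal negative charge and a methyl group, N6 carries the formal positive charge, and C8 bears a methyl group and a hydroxyl group. Two bonds form, C3-C5 and C8-H3; C3-H3 breaks, and C8-N6 drops to a single bond.

How high should the climb be? The forecaster reasoned that the hydroxyl group on C8 would stabilise the dipole and dull the end that must accept H3. C3-H3 was thought to be a strong, nonpolar bond with nothing to soften its breaking. The forecaster concluded that this step should demand a barrier above what activated dipole cycloadditions need.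

And what should the changing bonds look like at the top? The forecaster reasoned that carbon-carbon bonds would form over long distances and that C3-C5 would still be long at the transition state. The forecaster pictured H3 roughly midway between C3 and C8. It reasoned that a partly formed C3-C5 and a hydrogen near the middle would make the transition state central.

Now you can open the calculation. Partner A is `C[C-:5]=[N+:6]=[C:8](C)O`, which bears C5, N6 and C8, and partner B is `C[CH3:3]`, which bears H3 and C3. Which pair of frontier orbitals lies closer? The gap from the HOMO of partner B to the LUMO of partner A at B3LYP-D3(BJ)/def2-SVP, 9.1 eV, is larger than the gap from the HOMO of partner A to the LUMO of partner B at B3LYP-D3(BJ)/def2-SVP, 6.6 eV.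

Start with the height of the climb. Barriers are counted from the complex of the two partners; unless something else is named they are given in electronic energy, in the gas phase, at ωB97M-V/def2-TZVP//B3LYP-D3(BJ)/def2-SVP. For this step the calculation gives a barrier in electronic energy above the complex of the two partners at ωB97M-V/def2-TZVP//B3LYP-D3(BJ)/def2-SVP in the gas phase that comes to 45.2 kcal/mol. The blind forecast of 35.0 kcal/mol for the barrier in electronic energy above the complex of the two partners at ωB97M-V/def2-TZVP//B3LYP-D3(BJ)/def2-SVP in the gas phase came out 10.2 kcal/mol too low. Next comes a -47.6 kcal/mol reaction energy in electronic energy between the minima at the two ends of the path at ωB97M-V/def2-TZVP//B3LYP-D3(BJ)/def2-SVP in the gas phase.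

Now turn to the lengths. Where does C3-C5 stand? The path has C3-C5 at 1.52 Å at the product end of the path and C3-C5 at 2.51 Å at the transition state. The forecast of 2.20 Å for C3-C5 came out 0.31 Å too short. Then comes C8-H3, with C8-H3 at 1.10 Å at the product end of the path and C8-H3 at 1.34 Å at the transition state. The forecast of 1.40 Å for C8-H3 came out 0.06 Å too long, which counts as a hit. For C3-H3 the path has C3-H3 at 1.10 Å at the reactant end of the path and C3-H3 at 1.41 Å at the transition state.

What moves as the system crosses the top? The optimised structure has a single imaginary frequency of 1330i cm-1. Of the stretching of the three forming and breaking bonds in the imaginary mode, C3-H3 makes up 52%. Of the stretching of the three forming and breaking bonds in the imaginary mode, C8-H3 makes up 48%. Of the stretching of the three forming and breaking bonds in the imaginary mode, C3-C5 makes up 0%.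

So how far has each bond come? By bond order is meant the Wiberg bond order in the IAO basis, by charge the IAO charge, at B3LYP-D3(BJ)/def2-SVP. C3-C5 stands at 32% of its change in bond order at the transition state, while C8-H3 stands at 51% of its change in bond order. C3-H3 stands at 51% of its change in bond order, and the three forming and breaking bonds have made 45% of their change in bond order on average. The blind forecast that the transition state would be central holds: the transition state is central.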